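Which bonds change in the step `CC[S@@:9]([CH2:3][CH3:2])=[N:7]S(=O)(=O)C(F)F>>[CH2:2]=[CH2:3].CC[S:9][NH:7]S(=O)(=O)C(F)F`, and what sits at its reacting atoms?

In the reactant `CC[S:9]([CH2:3][CH3:2])=[N:7]S(=O)(=O)C(F)F`, sulfur S9 bears two ethyl groups and is joined by a double bond to N7, and N7 bears a sulfonyl group that carries a difluoromethyl group.

The step drawn here, read from left to right, is a syn elimination of a sulfilimine over five centres, the nitrogen taking the beta hydrogen, giving an alkene and a sulfenamide.

The reacting ethyl group is the one labelled on S9: C3 is its methylene carbon, bonded to S9, and C2 is its methyl carbon, with H2 as one of its three hydrogens. H2 passes from C2 to N7: H2-C2 breaks and H2-N7 forms. C3-S9 breaks, and C2-C3 rises to a double bond. The products are ethene, `[CH2:2]=[CH2:3]`, which holds C2 and C3, and the sulfenamide `CC[S:9][NH:7]S(=O)(=O)C(F)F`. In that sulfenamide, N7 carries the former H2, the sulfonyl group and a single bond to S9, and S9 carries one ethyl group and N7.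

Each barrier stands above the reactant at its lowest located minimum; the level is B3LYP-D3(BJ)/def2-SVP throughout, and the kind of energy is electronic; every structure stays as optimised in the gas phase; a solvent model changes the energy alone.

This step has a barrier of 23.8 kcal/mol in the gas phase and one of 26.0 kcal/mol in a conductor-like polarizable continuum model of toluene; that makes a shift of +2.2 kcal/mol.

Across the 75 steps counted in this class, the shift of the barrier has +1.7 kcal/mol as its median and +0.7 kcal/mol to +2.5 kcal/mol as the span of eight in ten; this step, itself counted, lies within that span.

Should a further step of the class come up, to get the barrier in the conductor-like model of toluene, add 1.7 kcal/mol to the one in the gas phase; the margin on that is 1.0 kcal/mol (so far does the span reach from its median); the margin is as wide as the shift scatters in the class and says nothing of a model's accuracy; at 1.0 kcal/mol the margin is over half of the median's 1.7 kcal/mol: the rule says which way the barrier shifts rather than how far.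

This step's barrier by the rule is 23.8 kcal/mol plus 1.7 kcal/mol, which is 25.5 kcal/mol, beside 26.0 kcal/mol computed in the conductor-like model of toluene, a distance of 0.5 kcal/mol, inside the margin; the barrier in the gas phase, left as it is, lies 2.2 kcal/mol from the value computed in the conductor-like model of toluene. This step's gas-phase barrier is better taken from ωB97M-V/def2-TZVP, which on the same geometries gives 35.8 kcal/mol.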